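`C[C:7](=[CH2:9])/[C:1](N)=[CH:2]/N`

A: Start with the bonds. C2-C9 forms, and that is the one new bond of the step. In the starting diene `C[C:7](=[CH2:9])/[C:1](N)=[CH:2]/N` the two ends C2 and C9 are not joined to each other; C2 bears an amino group and C9 is a plain methylene end.

B: And the bonds between those ends?

A: C1-C2 drops to a single bond. C7-C9 drops to a single bond as well. C1-C7 rises to a double bond. The product is `C[C:7]1=[C:1](N)[C@@H:2](N)[CH2:9]1`, a cyclobutene as drawn, with the methyl group on C7 and the second amino group on C1.

B: What does the saddle point look like?

A: There the reacting atoms C1, C2, C9 and C7 form a ring of four atoms.

B: Then the open questions are these. How high is the climb to that ring closure? Where does the product lie against the open chain? And how does each answer move when another level is put on the same set of optimised structures?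

A: One convention before any energy: the level is B3LYP-D3(BJ)/def2-SVP in the gas phase and the energies are given in electronic energy, unless something else is named; a barrier is counted from the minimum at the reactant end of the path. The geometries belong to that level, and for the climb the calculation finds a barrier of 32.2 kcal/mol in electronic energy above the minimum at the reactant end of the path at B3LYP-D3(BJ)/def2-SVP in the gas phase.

B: And the two ends of the path?

A: Between them stands a 7.5 kcal/mol reaction energy in electronic energy between the minima at the two ends of the path at B3LYP-D3(BJ)/def2-SVP in the gas phase.

B: Now the other levels, one after another, as single points on those structures.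

A: The next level on the list yields a barrier of 34.9 kcal/mol in electronic energy above the minimum at the reactant end of the path at M06-2X/def2-TZVP//B3LYP-D3(BJ)/def2-SVP in the gas phase. As for the shift, set against B3LYP-D3(BJ)/def2-SVP, M06-2X/def2-TZVP//B3LYP-D3(BJ)/def2-SVP raises the barrier, counted from the minimum at the reactant end of the path, by 2.7 kcal/mol, both in electronic energy in the gas phase.

B: Its reaction energy?

A: Here the result is a 7.1 kcal/mol reaction energy in electronic energy between the minima at the two ends of the path at M06-2X/def2-TZVP//B3LYP-D3(BJ)/def2-SVP in the gas phase.

B: And the remaining level?

A: For the ring closure it comes to a barrier of 33.9 kcal/mol in electronic energy above the minimum at the reactant end of the path at ωB97M-V/def2-TZVP//B3LYP-D3(BJ)/def2-SVP in the gas phase. The two ends of the path are separated by a 5.4 kcal/mol reaction energy in electronic energy between the minima at the two ends of the path at ωB97M-V/def2-TZVP//B3LYP-D3(BJ)/def2-SVP in the gas phase.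

B: How does that barrier stand against the geometry's own level?

A: Set against B3LYP-D3(BJ)/def2-SVP, ωB97M-V/def2-TZVP//B3LYP-D3(BJ)/def2-SVP raises the barrier, counted from the minimum at the reactant end of the path, by 1.7 kcal/mol, both in electronic energy in the gas phase.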